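`COc1ccc([C:5]2=[C:9](C)[CH2:7][C:4](=[O:8])[CH2:2]2)cc1>>COc1ccc([C:5]([C:9](C)=[CH2:7])=[CH2:2])cc1.[C-:4]#[O+:8]`

`CCOC(=O)[C:5]1=[C:9](C)[CH2:7][C:4](=[O:8])[CH2:2]1>>CCOC(=O)[C:5]([C:9](C)=[CH2:7])=[CH2:2].[C-:4]#[O+:8]`

Read from left to right, both reactions drawn here are of one class: each is a cheletropic loss of carbon monoxide from a cyclic ketone to a diene.

What stays the same in both reactions is the ring and what happens to it. Each starting material is a ketone in a ring of five atoms, with one carbon-carbon double bond in the ring and a methyl group on one end of that double bond. In the 4-methoxyphenyl member and the ethoxycarbonyl member alike, the carbonyl carbon C4 carries O8 and sits between two methylene carbons, C7 and C2. C7 is bonded to C9, the carbon with the methyl group, and C2 is bonded to C5, the other end of the ring double bond.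

Two bonds break, C7-C4 and C2-C4, and C4 leaves with O8 as carbon monoxide, C4-O8 rising to a triple bond. The ring is gone, and C7, C9, C5 and C2 stay behind as an open chain: C7-C9 rises to a double bond, C5-C2 rises to a double bond, and C9-C5 drops to a single bond. That chain is the diene, with methylene ends at C7 and C2.

The one group that changes sits on C5. In the 4-methoxyphenyl member it is a benzene ring with a methoxy group opposite the point of attachment; in the ethoxycarbonyl member it is an ethyl ester, attached through its carbonyl carbon. C5 keeps this group in the diene. C5 is an atom whose two ring bonds trade double and single character, and it stands next to C2, which loses its bond to C4.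

A barrier means, for both members, the height above the reactant at its lowest located minimum; at 1.0 kcal/mol or less a gap counts as too close to call; both levels use one set of geometries, optimised at B3LYP-D3(BJ)/def2-SVP; the kind of energy and the medium stay the same throughout: electronic energy, in the gas phase.

At M06-2X/def2-TZVP the calculation gives 56.2 kcal/mol for the 4-methoxyphenyl member and 55.1 kcal/mol for the ethoxycarbonyl member; between the two lies a gap of 1.1 kcal/mol, the ethoxycarbonyl member being the lower.

The 4-methoxyphenyl member's barrier stands at 58.1 kcal/mol and the ethoxycarbonyl member's at 57.7 kcal/mol at ωB97M-V/def2-TZVP: 0.4 kcal/mol apart, and so too close to call.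

Going from M06-2X/def2-TZVP to ωB97M-V/def2-TZVP, the barrier of the 4-methoxyphenyl member moves by +1.9 kcal/mol, that of the ethoxycarbonyl member by +2.6 kcal/mol; the ethoxycarbonyl member's barrier less the 4-methoxyphenyl member's makes a gap of -1.1 kcal/mol before the change and of -0.4 kcal/mol after, a move of 0.7 kcal/mol.

For the 320 pairs counted in this class, which 264 reactions make up, the sizes of the moves have these medians: 2.4 kcal/mol for a barrier, 0.2 kcal/mol for a gap; for eight of ten gaps the move is 0.4 kcal/mol or less; among the 144 pairs with a called gap at M06-2X/def2-TZVP the order is the same at ωB97M-V/def2-TZVP for 123, the other way round for none and too close to call for 21; this pair is among those counted.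

Turning to a further pair of the class, the gap at M06-2X/def2-TZVP carries over to ωB97M-V/def2-TZVP as it is, within 0.4 kcal/mol in eight cases of ten; the barriers themselves move at least twice as far: 2.4 kcal/mol in the median against 0.2 kcal/mol; what is counted is what the change of level does to a pair's gap, not the error of either level.

The gap of this pair moves by 0.7 kcal/mol, which lies beyond the 0.4 kcal/mol that covers eight cases of ten; the pair's order, called at M06-2X/def2-TZVP, comes too close to call at ωB97M-V/def2-TZVP.

How often such an estimate holds was counted on some computed cases of the class; for further cases it may hold less often.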